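What is the barrier of the step `FC(F)(F)c1cccc([CH2:9][OH:5])c1.C1C[C:4](=[O:6])C1>>FC(F)(F)c1cccc([CH:9]=[O:5])c1.C1C[CH:4]([OH:6])C1`, and in which kind of energy and from which zero is it counted? On the left, C9 carries H9, the hydroxyl group O5-H5 and a benzene ring with a trifluoromethyl group in the meta position. C4 is the carbonyl carbon of the ketone, double-bonded to O6. That ketone is a four-membered ring. H9-C9 and O5-H5 break, while H9-C4 and H5-O6 form. Then C9-O5 rises to a double bond and C4-O6 drops to a single bond. As drawn, from left to right, this step is an uncatalysed transfer of two hydrogens from an alcohol to a carbonyl group.

The forecaster reasoned that without a catalyst the transition state would carry charge separation and long partial bonds to two hydrogens. The trifluoromethyl group was expected to make the hydride on C9 a slightly poorer donor and push the barrier up a little. The small ring should make C4 a good hydride acceptor, since going from trigonal to tetrahedral would ease its angles and lower the barrier somewhat. For the reaction energy, the forecaster expected conjugation in the product aldehyde and the eased ring of the product alcohol to favour the right-hand side. The forecaster also mistakenly took a primary alcohol to be a slightly better hydrogen donor than a secondary one, though a secondary alcohol is generally the better donor. The forecaster concluded that the step should run downhill.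

Energies are given in electronic energy at ωB97M-V/def2-TZVP//B3LYP-D3(BJ)/def2-SVP in the gas phase and a barrier is counted from the separated molecules, unless something else is named. The calculation finds a 28.3 kcal/mol barrier in electronic energy above the separated molecules at ωB97M-V/def2-TZVP//B3LYP-D3(BJ)/def2-SVP in the gas phase. As to the barrier, the blind forecast of 37.0 kcal/mol for the barrier in electronic energy above the separated molecules at ωB97M-V/def2-TZVP//B3LYP-D3(BJ)/def2-SVP in the gas phase was 8.7 kcal/mol too high.

Zero-point energy brings a 25.7 kcal/mol barrier in electronic energy with zero-point energy above the separated molecules at ωB97M-V/def2-TZVP//B3LYP-D3(BJ)/def2-SVP in the gas phase. Enthalpy gives a 24.9 kcal/mol barrier in enthalpy above the separated molecules at ωB97M-V/def2-TZVP//B3LYP-D3(BJ)/def2-SVP in the gas phase. Free energy comes out at a 38.8 kcal/mol barrier in free energy (harmonic, 1 atm) above the separated molecules at ωB97M-V/def2-TZVP//B3LYP-D3(BJ)/def2-SVP in the gas phase. The treatment of low modes after Grimme places each vibration's entropy between that of a harmonic oscillator and that of a free rotor, the closer to the rotor the softer the vibration, while zero-point energy and enthalpy stay harmonic. That treatment gives a 39.5 kcal/mol barrier in free energy (low modes after Grimme, 1 atm) above the separated molecules at ωB97M-V/def2-TZVP//B3LYP-D3(BJ)/def2-SVP in the gas phase. The other standard state brings a 36.9 kcal/mol barrier in free energy (harmonic, 1 M) above the separated molecules at ωB97M-V/def2-TZVP//B3LYP-D3(BJ)/def2-SVP in the gas phase. With the low modes after Grimme, the same standard state brings a 37.6 kcal/mol barrier in free energy (low modes after Grimme, 1 M) above the separated molecules at ωB97M-V/def2-TZVP//B3LYP-D3(BJ)/def2-SVP in the gas phase.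

So far every barrier has been counted from the separated molecules. A second starting point is the complex that the two molecules form. From there the climb is a 38.6 kcal/mol barrier in electronic energy above the complex of the two partners at ωB97M-V/def2-TZVP//B3LYP-D3(BJ)/def2-SVP in the gas phase. The same zero gives a 35.3 kcal/mol barrier in free energy (harmonic, 1 M) above the complex of the two partners at ωB97M-V/def2-TZVP//B3LYP-D3(BJ)/def2-SVP in the gas phase.

The step comes to a 2.3 kcal/mol reaction energy in electronic energy between the separate, relaxed molecules of the two sides at ωB97M-V/def2-TZVP//B3LYP-D3(BJ)/def2-SVP in the gas phase. The blind forecast of -4.0 kcal/mol for the reaction energy in electronic energy between the separate, relaxed molecules of the two sides at ωB97M-V/def2-TZVP//B3LYP-D3(BJ)/def2-SVP in the gas phase was 6.3 kcal/mol too low. The path itself closes with a 5.8 kcal/mol reaction energy in electronic energy between the minima at the two ends of the path at ωB97M-V/def2-TZVP//B3LYP-D3(BJ)/def2-SVP in the gas phase. Beside it stands a 4.3 kcal/mol reaction energy in electronic energy between the minima at the two ends of the path at B3LYP-D3(BJ)/def2-SVP in the gas phase.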